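How high is the barrier of the step `C[Si:7](C)(C)[N:6](c1ccc(F)cc1)[CH:2]=[O:8]>>C[Si:7](C)(C)[O:8]/[CH:2]=[N:6]/c1ccc(F)cc1`, and by how much does the number differ from one level of theory to another?

Si7-O8 has to form and Si7-N6 has to break. In the drawn structures, N6-C2 rises to a double bond and C2-O8 drops to a single bond. On the left, Si7 is bonded to N6, which also holds the fluorinated aryl ring and C2; C2 carries one hydrogen and a double bond to O8. On the right, Si7 is bonded to O8, O8 to C2, and C2 to N6. N6 and O8 are both bonded to C2 and to each other they are not bonded, so the silicon passes between two atoms of one chain. The three methyl groups on Si7, the aryl ring with its fluorine and the hydrogen on C2 stay where they are drawn.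

As drawn, from left to right, this step is a 1,3-shift of a silyl group from nitrogen to oxygen.

The geometry was found at B3LYP-D3(BJ)/def2-SVP in gas phase: the saddle point and the minima on both sides were optimised there. Each of the four further levels is a single point on those geometries. Three questions stand open. What does each further level do to the barrier? What barrier does each level give? On which side of zero does the reaction energy lie at each?

For the energies that now enter, barriers are counted from the reactant at its lowest located minimum; unless something else is named they are given in electronic energy, in the gas phase, at B3LYP-D3(BJ)/def2-SVP.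

The shifts come from the calculation level by level. The series opens with B3LYP/6-31G(d): set against B3LYP-D3(BJ)/def2-SVP, B3LYP/6-31G(d)//B3LYP-D3(BJ)/def2-SVP lowers the barrier, counted from the reactant at its lowest located minimum, by 2.2 kcal/mol, both in electronic energy in the gas phase. Next stands PBE0-D3(BJ)/def2-SVP: set against B3LYP-D3(BJ)/def2-SVP, PBE0-D3(BJ)/def2-SVP//B3LYP-D3(BJ)/def2-SVP lowers the barrier, counted from the reactant at its lowest located minimum, by 1.2 kcal/mol, both in electronic energy in the gas phase. Then comes ωB97X-D/def2-SVP: set against B3LYP-D3(BJ)/def2-SVP, ωB97X-D/def2-SVP//B3LYP-D3(BJ)/def2-SVP moves the barrier, counted from the reactant at its lowest located minimum, by 0.7 kcal/mol, which counts as about the same, both in electronic energy in the gas phase. The series closes with M06-2X/def2-TZVP: set against B3LYP-D3(BJ)/def2-SVP, M06-2X/def2-TZVP//B3LYP-D3(BJ)/def2-SVP moves the barrier, counted from the reactant at its lowest located minimum, by 0.5 kcal/mol, which counts as about the same, both in electronic energy in the gas phase.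

Now the barriers themselves, in that order. The starting point is a barrier of 20.3 kcal/mol in electronic energy above the reactant at its lowest located minimum at B3LYP-D3(BJ)/def2-SVP in the gas phase. The first single point yields a barrier of 18.1 kcal/mol in electronic energy above the reactant at its lowest located minimum at B3LYP/6-31G(d)//B3LYP-D3(BJ)/def2-SVP in the gas phase. For the second, the calculation gives a barrier of 19.1 kcal/mol in electronic energy above the reactant at its lowest located minimum at PBE0-D3(BJ)/def2-SVP//B3LYP-D3(BJ)/def2-SVP in the gas phase. The third comes with a barrier of 21.0 kcal/mol in electronic energy above the reactant at its lowest located minimum at ωB97X-D/def2-SVP//B3LYP-D3(BJ)/def2-SVP in the gas phase. The fourth closes the series with a barrier of 19.8 kcal/mol in electronic energy above the reactant at its lowest located minimum at M06-2X/def2-TZVP//B3LYP-D3(BJ)/def2-SVP in the gas phase.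

The last question concerns the two ends of the step, the silyl group on N6 and the silyl group on O8. The geometry's own level returns a 2.4 kcal/mol reaction energy in electronic energy between the separate, relaxed molecules of the two sides at B3LYP-D3(BJ)/def2-SVP in the gas phase. The first single point returns a -2.1 kcal/mol reaction energy in electronic energy between the separate, relaxed molecules of the two sides at B3LYP/6-31G(d)//B3LYP-D3(BJ)/def2-SVP in the gas phase. From the second comes a 3.3 kcal/mol reaction energy in electronic energy between the separate, relaxed molecules of the two sides at PBE0-D3(BJ)/def2-SVP//B3LYP-D3(BJ)/def2-SVP in the gas phase. The third brings a 3.8 kcal/mol reaction energy in electronic energy between the separate, relaxed molecules of the two sides at ωB97X-D/def2-SVP//B3LYP-D3(BJ)/def2-SVP in the gas phase. The fourth brings a -0.5 kcal/mol reaction energy in electronic energy between the separate, relaxed molecules of the two sides at M06-2X/def2-TZVP//B3LYP-D3(BJ)/def2-SVP in the gas phase.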